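I start from the drawing: `C[N+:3]([C-:9](C1CCC1)[CH:5]=[CH2:1])=[CH2:7]>>C[N:3]1[C:9](C2CCC2)=[CH:5][CH2:1][CH2:7]1`. N3 bears a methyl group and a formal plus charge. C7 is a methylene end, double-bonded to N3. C9, on the other side of N3, bears a formal minus charge, a cyclobutyl group and a vinyl group. That vinyl group is C5 and C1, with C1 as its methylene end. C7 and C1 carry only hydrogens.

The step drawn here, read from left to right, is a 1,5-electrocyclisation of a C-vinyl azomethine ylide.

The new bond is C7-C1. The product is `C[N:3]1[CH2:7][CH2:1][CH:5]=[C:9]1C1CCC1`, with a five-membered ring that holds the nitrogen. N3-C7 drops to a single bond. C5-C1 drops to a single bond as well. C9-C5 rises to a double bond.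

By bond order is meant the Wiberg bond order in the IAO basis, by charge the IAO charge. What are my open questions? How long is the forming bond at the saddle point? How far has each bond moved there? Does either end of the new bond change its charge on the way up? How high is the climb, and where does the step end?

I take the forming bond now. The optimised saddle point has a C7-C1 distance of 2.45 Å at the transition state and a single imaginary frequency of 402i cm-1. The other end of the path has a C7-C1 distance of 1.54 Å at the product end of the path. C7-C1 stands at 31% of its change in bond order at the transition state. I read a bond order of 0.43 for C7-C1. The three bonds around it show a bond order of 1.28 for N3-C7, a bond order of 1.45 for C9-C5 and a bond order of 1.47 for C5-C1. The saddle point is early. The path has a single stage.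

Now the two ends of the new bond. The calculation starts with C7 with a charge of -0.33 e at the reactant end of the path and C1 with a charge of -0.36 e. At the saddle point I find C7 with a charge of -0.27 e at the transition state and C1 with a charge of -0.34 e.

Next comes the energy. Energies are given in free energy (harmonic, 1 atm) at B3LYP-D3(BJ)/def2-SVP in the gas phase, unless something else is named, and a barrier is counted from the minimum at the reactant end of the path. How high is the climb? On the geometries optimised at B3LYP-D3(BJ)/def2-SVP, the saddle point's and those of the minima on both sides, the barrier in free energy (harmonic, 1 atm) above the minimum at the reactant end of the path in the gas phase comes to 7.1 kcal/mol at B3LYP-D3(BJ)/def2-SVP, 6.7 kcal/mol at B3LYP/6-31G(d), 7.0 kcal/mol at M06-2X/6-311+G(d,p) and 6.1 kcal/mol at M06-2X/6-31G(d). Does a surrounding medium move it? Going from the gas phase to the SMD (solvation model based on density) continuum model of acetonitrile at B3LYP-D3(BJ)/def2-SVP, in electronic energy, moves the barrier, counted from the reactant at its lowest located minimum, by 0.4 kcal/mol, which counts as about the same. Where does the step end? The path arrives at a reaction energy in free energy (harmonic, 1 atm) between the minima at the two ends of the path at B3LYP-D3(BJ)/def2-SVP in the gas phase that comes to -41.5 kcal/mol.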